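Start with the drawing, and with the groups on and next to the reacting atoms: `COC(=O)[C:9]1=[C:3](C(=O)N(C)C)[C@@H:1]2O[C@H:6]1[CH:5]=[CH:7]2>>COC(=O)[c:9]1[c:3](C(=O)N(C)C)[cH:1]o[cH:6]1.[CH:7]#[CH:5]`. The step drawn here, read from left to right, is a retro-Diels-Alder loss of an alkyne from a 7-oxanorbornadiene to a furan. What do you have on the left? One bicyclic molecule, `COC(=O)[C:9]1=[C:3](C(=O)N(C)C)[C@H:1]2[CH:7]=[CH:5][C@@H:6]1O2`, whose skeleton is a six-membered carbon ring bridged by one oxygen. The oxygen spans C1 and C6, and each of these two bridgehead carbons carries one hydrogen. C3, next to C1, bears the dimethylamide group; C9, next to C6, bears the methyl ester group. C3 and C9 share a double bond. The second double bond of the reactant is C5-C7, and each of its carbons carries one hydrogen. What do you have on the right? Two molecules. One is the furan `COC(=O)[c:9]1[cH:6]o[cH:1][c:3]1C(=O)N(C)C`, whose five-membered ring holds the oxygen with C1, C3, C9 and C6. The other is the alkyne `[CH:7]#[CH:5]`, made of C5 and C7 alone. Which bonds are gone? Two: C1-C7 breaks, and C6-C5 breaks. Which bonds are new? Between atoms that were unbonded on the left, none appears on the right. And the bonds that stay between the same atoms? Draw the furan with alternating bonds, and C1-C3 and C9-C6 each rise to a double bond, while C3-C9 drops to a single bond. C5-C7 rises to the triple bond of the alkyne. The geometries, the harmonic frequencies and the energies all come from one level, B3LYP-D3(BJ)/def2-SVP in the gas phase; both reaction energies are differences between the separate, relaxed molecules of the two sides, product side less reactant side; in this class one molecule becomes two. This step has an electronic reaction energy of 19.1 kcal/mol; with zero-point energy it stands at 14.8 kcal/mol: a correction of -4.3 kcal/mol. Every vibration keeps some energy even at absolute zero, its zero-point energy; one molecule ends as two, so some vibrations have turned into free motion, and the product side holds less zero-point energy. Over all 8,144 computed steps in which one molecule becomes two, whatever their class, none larger than 24 non-hydrogen atoms, the middle one of the corrections is -3.8 kcal/mol; four in five stay between -5.0 kcal/mol and -2.4 kcal/mol; a step of an unknown class can go by this: take 3.8 kcal/mol off its electronic reaction energy, give or take 1.4 kcal/mol. In this one class 242 steps are counted: median correction -3.8 kcal/mol, four fifths of them between -4.4 kcal/mol and -3.0 kcal/mol; this step's own correction lies inside that range. The finer rule puts the reaction energy with zero-point energy of a further step of the class at its electronic reaction energy less 3.8 kcal/mol, margin 0.8 kcal/mol, that range's farthest reach from its median; a margin here is on the correction alone, not on the reaction energy's own accuracy. On this step, by the count of molecules alone, 19.1 kcal/mol less 3.8 kcal/mol gives 15.3 kcal/mol, 0.5 kcal/mol from the computed 14.8 kcal/mol: inside the count's margin of 1.4 kcal/mol. By the class's rule the estimate is 19.1 kcal/mol less 3.8 kcal/mol, or 15.3 kcal/mol: a gap of 0.5 kcal/mol to the computed 14.8 kcal/mol, inside that rule's margin of 0.8 kcal/mol; of the two rules neither lands nearer.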